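`C[N:9]=[N+:3]=[N-:5].COC(=O)OC[C:7]#[CH:1]`

How far does the barrier of one cycloaddition move when all we touch is the group on N9? Let us put the methyl member on the board: `C[N:9]=[N+:3]=[N-:5].COC(=O)OC[C:7]#[CH:1]>>COC(=O)OC[c:7]1[n:9](C)[n:3][n:5][cH:1]1`. We read it from left to right. On the left stands the azide `C[N:9]=[N+:3]=[N-:5]`, a chain of three nitrogens, N9, N3 and N5, with the methyl group on N9, the formal plus charge on N3 and the formal minus charge on N5. Beside it stands `[CH:1]#[C:7]COC(=O)OC`, whose triple bond joins C7 to C1. C1 carries a hydrogen. C7 carries a methylene, and that methylene leads through an oxygen into the carbonate group, which ends in a methoxy group.

Two bonds form: N9-C7 and N5-C1. The two ends of the nitrogen chain reach the two ends of the triple bond. Now the product, `COC(=O)OCc1cnnn1C`. It carries a ring of five atoms, with the methyl group on one nitrogen and the methylene of the carbonate on the neighbouring carbon.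

This much is common to all five members. The carbonate partner stays the same, the same pair of bonds forms, and every product has the group on N9 beside the carbon that bears the methylene.

What changes is what hangs on N9. That atom is itself a reacting atom, and the varied group is bonded directly to it. Let us write the other azides under the first. With the allyl group we have `C=CCN=[N+]=[N-]`, with the vinyl group `C=CN=[N+]=[N-]`, with the methoxymethyl group `COCN=[N+]=[N-]` and with the ethyl group `CCN=[N+]=[N-]`.

How do they group as drawn? In the methyl member the carbon on N9 carries only hydrogens. In the allyl, methoxymethyl and ethyl members a methylene stands on N9 and the chain runs on from it: to a carbon-carbon double bond in the allyl group, to an oxygen in the methoxymethyl group, to a methyl group in the ethyl member. In the vinyl member N9 is bonded straight to a carbon of a double bond. That leaves three sets on the board: the methyl group alone, the three groups with a methylene on N9, and the vinyl group alone.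

Now we can write down what is open. How high is each barrier? Does the reaction energy change from member to member along with it? How far have the two new bonds come at the transition state? And what charge stands on the two atoms of the new bond to N9 there?

We need a common footing for the energies. Energies are given in electronic energy at ωB97M-V/def2-TZVP//B3LYP-D3(BJ)/def2-SVP in the gas phase and a barrier is counted from the separated molecules, unless something else is named. The five azides line up in the calculation, in rising order of the barrier in electronic energy above the separated molecules at ωB97M-V/def2-TZVP//B3LYP-D3(BJ)/def2-SVP in the gas phase: the allyl member, 16.2 kcal/mol, and the methoxymethyl member, 16.5 kcal/mol, and the ethyl member, 16.9 kcal/mol, about the same; the methyl member, 18.1 kcal/mol, and the vinyl member, 19.1 kcal/mol, about the same. The series covers a range of 2.9 kcal/mol between the lowest and the highest value of the barrier in electronic energy above the separated molecules at ωB97M-V/def2-TZVP//B3LYP-D3(BJ)/def2-SVP in the gas phase in the series. Beside that we put a range of 4.4 kcal/mol between the lowest and the highest value of the barrier in electronic energy above the separated molecules at B3LYP-D3(BJ)/def2-SVP in the gas phase in the series.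

One quantity at a time, then. All five members close the same ring, and the group on N9 is the one difference between them. What does each reaction release between the separate molecules and the product? The calculation sets the five products against their reactants, in rising order of the reaction energy in electronic energy between the separate, relaxed molecules of the two sides at ωB97M-V/def2-TZVP//B3LYP-D3(BJ)/def2-SVP in the gas phase: the allyl member, -79.2 kcal/mol, and the methoxymethyl member, -78.4 kcal/mol, and the methyl member, -78.3 kcal/mol, and the ethyl member, -78.2 kcal/mol, about the same; the vinyl member, -74.1 kcal/mol.

Now we leave the ends of the path and go to the saddle point. How far have N9-C7 and N5-C1 come there? We first fix our terms. The bond orders are of Wiberg's kind, in the IAO basis and the charges are IAO charges, at B3LYP-D3(BJ)/def2-SVP. The transition state is early in all five members. We take the methyl member for its numbers: N9-C7 stands at 21% of its change in bond order at the transition state of the methyl member, and N5-C1 stands at 23% of its change in bond order. How do the two bonds stand against each other? Going along the board, at the transition state of the methyl member, N5-C1 and N9-C7 are about equally far along, and N5-C1 and N9-C7 are about equally far along at the transition state of the allyl member. The two remaining members with a saturated carbon on N9 come next: at the transition state of the methoxymethyl member, N5-C1 and N9-C7 are about equally far along, and at the transition state of the ethyl member, N5-C1 and N9-C7 are about equally far along. The vinyl member still stands open on the board, and here the calculation has N9-C7 stands at 20% of its change in bond order at the transition state of the vinyl member, and N5-C1 stands at 25% of its change in bond order.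

One question remains, and it goes to the atoms themselves. What charge does the atom carrying the varied group hold at the saddle point? Setting the members side by side, we write down N9 with a charge of -0.21 e at the transition state of the methyl member, N9 with a charge of -0.21 e at the transition state of the allyl member and N9 with a charge of -0.19 e at the transition state of the vinyl member. Beneath these go N9 with a charge of -0.24 e at the transition state of the methoxymethyl member and N9 with a charge of -0.21 e at the transition state of the ethyl member. The atom that N9 is reaching for is C7, on the partner that stays the same throughout. What charge does it hold in each member? The first three lines on the board read C7 with a charge of -0.02 e at the transition state of the methyl member, C7 with a charge of -0.02 e at the transition state of the allyl member and C7 with a charge of 0.00 e at the transition state of the vinyl member. The board closes with C7 with a charge of -0.03 e at the transition state of the methoxymethyl member and C7 with a charge of -0.04 e at the transition state of the ethyl member.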